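The step in question is `FC(F)C[C:4]#[CH:5].C[B:1](Cl)[Cl:8]>>C[B:1](Cl)/[CH:5]=[C:4](/CC(F)F)[Cl:8]`. C5 is the alkyne end and carries one hydrogen. C4, the inner alkyne carbon, carries a methylene group, and the carbon beyond that methylene bears two fluorines. B1 carries a methyl group, Cl8 and one further chlorine. Partner A is `[CH:5]#[C:4]CC(F)F`, which bears C4 and C5, and partner B is `C[B:1](Cl)[Cl:8]`, which bears B1 and Cl8. The step drawn here, read from left to right, is a haloboration of an alkyne, boron and the halogen adding to one side over four centres.

Which bonds have to change? Two bonds form, C5-B1 and C4-Cl8, and one breaks, B1-Cl8. C5-C4 is drawn as a triple bond on the left and as a double bond on the right. In the drawn product, B1 and Cl8 stand on the same side of that double bond, while the methyl group on B1 and the other chlorine stay in place. Cl8 thus has to pass from boron to carbon. Do the two new bonds grow in step, or does one of them run ahead?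

The geometry of the saddle point is the place to look. The optimised transition state has C5-B1 at 1.69 Å and C4-Cl8 at 2.47 Å and B1-Cl8 at 1.98 Å at the transition state. At the far end of the reaction, the two new bonds settle at C5-B1 measuring 1.55 Å at the product end of the path and C4-Cl8 measuring 1.76 Å. The bond that breaks starts from B1-Cl8 measuring 1.77 Å at the reactant end of the path.

How far has each bond come? Charges are IAO charges and bond orders are Wiberg bond orders in the IAO basis, at B3LYP-D3(BJ)/def2-SVP. C5-B1 has covered 63% of the way to its product bond order at the transition state, and C4-Cl8 has covered 22% of the way to its product bond order. Likewise, B1-Cl8 has covered 37% of the way to its product bond order. At the transition state, C5-B1 is further along than C4-Cl8, and at the transition state, B1-Cl8 is less advanced than C5-B1. Where does this place the saddle point between the two ends? The three forming and breaking bonds have made 41% of their change in bond order on average at the transition state, and the transition state is central.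

Which pairing of frontier orbitals lies closer, and where does charge go as the chlorine moves? The gap from the HOMO of partner A to the LUMO of partner B at B3LYP-D3(BJ)/def2-SVP, 6.5 eV, is smaller than the gap from the HOMO of partner B to the LUMO of partner A at B3LYP-D3(BJ)/def2-SVP, 9.0 eV. The alkyne carbon that receives the chlorine passes from a charge of -0.02 e on C4 at the reactant end of the path to a charge of 0.21 e on C4 at the transition state. The moving chlorine passes from a charge of -0.08 e on Cl8 at the reactant end of the path to a charge of -0.22 e on Cl8 at the transition state.

How high is the climb to this structure? For the energies, the level is M06-2X/def2-TZVP//B3LYP-D3(BJ)/def2-SVP in the gas phase, the energies are given in free energy (low modes after Grimme, 1 M) and a barrier is counted from the separated molecules, unless something else is named. The calculation gives a barrier of 32.7 kcal/mol in free energy (low modes after Grimme, 1 M) above the separated molecules at M06-2X/def2-TZVP//B3LYP-D3(BJ)/def2-SVP in the gas phase.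

What does it cost, in electronic energy, to bend each partner into shape, and what comes back from their contact? The electronic distortion energy of partner A at B3LYP-D3(BJ)/def2-SVP in the gas phase, 17.0 kcal/mol, is smaller than that of partner B, 28.7 kcal/mol. The 17.0 kcal/mol of electronic energy to distort partner A, the 28.7 kcal/mol of electronic energy to distort partner B and the electronic interaction energy of -31.6 kcal/mol between them add up to the barrier of 14.1 kcal/mol in electronic energy above the separated molecules at B3LYP-D3(BJ)/def2-SVP in the gas phase.

Where does the step end? The two sides of the reaction stand apart by a reaction energy that comes to 0.1 kcal/mol in free energy (low modes after Grimme, 1 M) between the separate, relaxed molecules of the two sides at M06-2X/def2-TZVP//B3LYP-D3(BJ)/def2-SVP in the gas phase.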